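Which bonds have to be made and broken in `O=[C:8]1[CH:5]=[C:1](Cl)[C@H:6]1c1ccncc1>>O=[C:8]=[CH:5]/[C:1](Cl)=[CH:6]/c1ccncc1`? C8-C6 breaks, and no bond forms between atoms that were apart. The other three changes are changes of order: C8-C5 rises to a double bond, C1-C6 rises to a double bond, and C5-C1 drops to a single bond.

Now read the left side with me. C8, C5, C1 and C6 make a four-membered ring; C8 carries the oxygen, C1 the chlorine and C6 the pyridine ring. On the right side that ring is open, and C8 stands at the end of a chain, with double bonds to the oxygen and to C5.

The step drawn here, read from left to right, is an electrocyclic ring opening of a cyclobutenone to a vinylketene.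

You have two things to ask of this step. How high is the barrier? And how far does that number differ from one level to another? The saddle point and the minima on both sides were optimised at B3LYP-D3(BJ)/def2-SVP in the gas phase, and every other level you meet today is a single point on those geometries.

One convention before any number: barriers are counted from the reactant at its lowest located minimum; unless something else is named they are given in electronic energy, in the gas phase, at B3LYP-D3(BJ)/def2-SVP.

So what do you get at the level of the geometries? The calculation finds an 18.1 kcal/mol barrier in electronic energy above the reactant at its lowest located minimum at B3LYP-D3(BJ)/def2-SVP in the gas phase. And the two ends of the step? For those you have a reaction energy in electronic energy between the separate, relaxed molecules of the two sides at B3LYP-D3(BJ)/def2-SVP in the gas phase that comes to -6.6 kcal/mol.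

Now turn to a second level. This gives an 18.2 kcal/mol barrier in electronic energy above the reactant at its lowest located minimum at B3LYP/def2-SVP//B3LYP-D3(BJ)/def2-SVP in the gas phase. Across the step you then have a reaction energy in electronic energy between the separate, relaxed molecules of the two sides at B3LYP/def2-SVP//B3LYP-D3(BJ)/def2-SVP in the gas phase that comes to -7.0 kcal/mol. At B3LYP-D3(BJ)/def2-SVP, in electronic energy, the D3(BJ) dispersion term moves the barrier, counted from the reactant at its lowest located minimum, by 0.1 kcal/mol, which counts as about the same.

Next, take a third level. You now have an 18.4 kcal/mol barrier in electronic energy above the reactant at its lowest located minimum at B3LYP-D3(BJ)/6-31G(d)//B3LYP-D3(BJ)/def2-SVP in the gas phase. Beside it stands a reaction energy in electronic energy between the separate, relaxed molecules of the two sides at B3LYP-D3(BJ)/6-31G(d)//B3LYP-D3(BJ)/def2-SVP in the gas phase that comes to -4.2 kcal/mol. Set against B3LYP-D3(BJ)/def2-SVP, B3LYP-D3(BJ)/6-31G(d)//B3LYP-D3(BJ)/def2-SVP moves the barrier, counted from the reactant at its lowest located minimum, by 0.3 kcal/mol, which counts as about the same, both in electronic energy in the gas phase.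

Two further levels remain, and you take them one at a time. The first of them brings a 23.0 kcal/mol barrier in electronic energy above the reactant at its lowest located minimum at M06-2X/6-31G(d)//B3LYP-D3(BJ)/def2-SVP in the gas phase. Its partner for the step as a whole is a reaction energy in electronic energy between the separate, relaxed molecules of the two sides at M06-2X/6-31G(d)//B3LYP-D3(BJ)/def2-SVP in the gas phase that comes to -1.7 kcal/mol. Set against B3LYP-D3(BJ)/def2-SVP, M06-2X/6-31G(d)//B3LYP-D3(BJ)/def2-SVP raises the barrier, counted from the reactant at its lowest located minimum, by 5.0 kcal/mol, both in electronic energy in the gas phase.

What does the last one bring? Here you find a 21.2 kcal/mol barrier in electronic energy above the reactant at its lowest located minimum at PBE0-D3(BJ)/def2-SVP//B3LYP-D3(BJ)/def2-SVP in the gas phase. For the step as a whole you have a reaction energy in electronic energy between the separate, relaxed molecules of the two sides at PBE0-D3(BJ)/def2-SVP//B3LYP-D3(BJ)/def2-SVP in the gas phase that comes to -1.6 kcal/mol. Set against B3LYP-D3(BJ)/def2-SVP, PBE0-D3(BJ)/def2-SVP//B3LYP-D3(BJ)/def2-SVP raises the barrier, counted from the reactant at its lowest located minimum, by 3.2 kcal/mol, both in electronic energy in the gas phase.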